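`[Cl:6][C:3][Cl:9].CC(C)(c1cccc(C(F)(F)F)c1)[C:8]#[CH:5]`

Start with what sits on the reacting atoms, as you would at the board. C3 is a carbon bearing two chlorine atoms and nothing else. C5 is the terminal alkyne carbon, and it carries one hydrogen. C8, its partner in the triple bond, is joined to a quaternary carbon that bears two methyl groups and an aryl ring, and that ring carries a trifluoromethyl group. Here is the step as drawn: `[Cl:6][C:3][Cl:9].CC(C)(c1cccc(C(F)(F)F)c1)[C:8]#[CH:5]>>CC(C)(c1cccc(C(F)(F)F)c1)[C:8]1=[CH:5][C@@:3]1([Cl:6])[Cl:9]`. The step drawn here, read from left to right, is an addition of a singlet carbene to an alkyne (a cyclopropene forms). Two bonds form, C3-C5 and C3-C8.

What could you forecast from these structures alone? The forecaster reasoned that C3 would bond to both C5 and C8 in a single event, through one transition state with no intermediate. It pictured the carbene as electrophilic, with its empty orbital taking density from the alkyne. The forecaster argued that the tertiary group on C8 would accommodate positive character better than the hydrogen on C5. It expected the empty orbital to sit over C5, and it expected the group on C8 to push the carbene toward that terminal carbon. It concluded that C3-C5 should form ahead of C3-C8, within the same stage. The forecaster reasoned that an alkyne should be somewhat less reactive toward a dihalocarbene than an alkene, and that the remote trifluoromethyl group should deactivate only mildly. It expected an early transition state with long forming bonds, because the ring closure should be strongly exothermic.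

Now to the calculation: barriers are counted from the complex of the two partners; unless something else is named they are given in electronic energy, in the gas phase, at B3LYP-D3(BJ)/def2-SVP. For the bonds, the charges are IAO charges and the bond orders are of Wiberg's kind, in the IAO basis. Look at C3-C5 and C3-C8 on the climb: at 24% of the stretch of the path in which the bonds change the electronic energy at B3LYP-D3(BJ)/def2-SVP in the gas phase is 3.0 kcal/mol above the complex of the two partners, with C3-C5 at 2.72 Å (bond order 0.16), C3-C8 at 2.35 Å (0.16).

Where does the transition state lie? The transition state lies at 35% of the stretch of the path in which the bonds change.

How high is that saddle point? The calculation gives a barrier of 3.4 kcal/mol in electronic energy above the complex of the two partners at B3LYP-D3(BJ)/def2-SVP in the gas phase. Beside it stands a barrier of 7.2 kcal/mol in electronic energy above the complex of the two partners at ωB97M-V/def2-TZVP//B3LYP-D3(BJ)/def2-SVP in the gas phase. On the height, the blind forecast of 9.0 kcal/mol for the barrier in electronic energy above the complex of the two partners at B3LYP-D3(BJ)/def2-SVP in the gas phase came out 5.6 kcal/mol too high. The blind forecast that the transition state would be early holds: judged by how far the bond changes have come, the transition state is early.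

How far along the path is each new bond half changed? C3-C5 is half changed at 52% of the stretch of the path in which the bonds change, and C3-C8 is half changed at 47% of that stretch. The sequence: the blind forecast that C3-C5 would change before C3-C8 along the path has the numbers leaning against it: they put C3-C8 ahead, though not by enough on every measure for a firm call.

Keep your eye on C3-C5 and C3-C8 once more: at 50% of the stretch of the path in which the bonds change the electronic energy at B3LYP-D3(BJ)/def2-SVP in the gas phase is 0.4 kcal/mol above the complex of the two partners, with C3-C5 at 2.45 Å (bond order 0.48), C3-C8 at 1.87 Å (0.57). The guess that the carbene would be pushed toward C5 does not hold on this path: here, as on the climb, C3 lies nearer C8. At 50% of that stretch the path is not yet at its end: the energy there lies 67.6 kcal/mol above the minimum at the product end of the path. The step carries a -67.2 kcal/mol reaction energy in electronic energy between the minima at the two ends of the path at B3LYP-D3(BJ)/def2-SVP in the gas phase.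

And the overall shape of the path? The blind forecast that the path would run in one stage holds: the path runs in one stage.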